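Fork, for later: the diene `F[C:6]([CH:5]=[CH2:9])=[CH2:2]` and the quinone `O=C1C=CC(=O)C(Br)=C1` can join in eight ways, all from the same two molecules. The quinone offers two ring double bonds to the diene ends C2 and C9. Labelled one way, `O=C1C=C(Br)C(=O)[CH:4]=[CH:8]1`, the bond with a hydrogen on each carbon is C4-C8. Labelled the other way, `O=C1C=CC(=O)[CH:3]=[C:11]1Br`, the bond with bromine on C11 is C3-C11. Path 3 and path 4 form C9-C4 and C2-C8. Path 1 and path 2 use the same double bond with the ends swapped, forming C9-C8 and C2-C4. Path 5 and path 6 form C9-C11 and C2-C3, while path 7 and path 8 form C9-C3 and C2-C11. Path 3, path 1, path 5 and path 7 are endo; path 4, path 2, path 6 and path 8 are exo. Whatever the pairing, two bonds form, C5-C6 rises to a double bond, and C9-C5, C6-C2 and the quinone's reacting double bond (C4-C8 or C3-C11) drop to a single bond. At each transition state the reacting atoms form a ring of six atoms.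

Open questions: what do the two new bonds look like at each transition state, how high is each barrier, and does either double bond of the quinone stand apart?

Start with path 3, the endo case on C4-C8: C2-C8 at the transition state of path 3, 2.20 Å, is shorter than C9-C4, 2.27 Å. For the energies, the level is ωB97M-V/def2-TZVP//B3LYP-D3(BJ)/def2-SVP in the gas phase and the energies are given in electronic energy, unless something else is named; a barrier is counted from the separated molecules. Path 3 has a barrier of 14.2 kcal/mol in electronic energy above the separated molecules at ωB97M-V/def2-TZVP//B3LYP-D3(BJ)/def2-SVP in the gas phase on path 3.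

Its exo partner forms the same new bonds: C2-C8 at the transition state of path 4, 2.21 Å, is shorter than C9-C4, 2.30 Å. Path 4 has a barrier of 17.0 kcal/mol in electronic energy above the separated molecules at ωB97M-V/def2-TZVP//B3LYP-D3(BJ)/def2-SVP in the gas phase on path 4.

Now the double bond with bromine. The exo path 6 shows C9-C11 at 2.37 Å and C2-C3 at 2.13 Å at the transition state of path 6. Path 6 has a barrier of 18.4 kcal/mol in electronic energy above the separated molecules at ωB97M-V/def2-TZVP//B3LYP-D3(BJ)/def2-SVP in the gas phase on path 6.

Back on C4-C8 with the ends swapped, the exo path 2 shows C9-C8 at 2.26 Å and C2-C4 at 2.24 Å at the transition state of path 2. Path 2 has a barrier of 17.1 kcal/mol in electronic energy above the separated molecules at ωB97M-V/def2-TZVP//B3LYP-D3(BJ)/def2-SVP in the gas phase on path 2. The endo path 1 shows C9-C8 at 2.23 Å and C2-C4 at 2.24 Å at the transition state of path 1. Path 1 has a barrier of 14.5 kcal/mol in electronic energy above the separated molecules at ωB97M-V/def2-TZVP//B3LYP-D3(BJ)/def2-SVP in the gas phase on path 1.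

Then the remaining pairing on C3-C11. For the endo path 7, C2-C11 at the transition state of path 7, 2.36 Å, is longer than C9-C3, 2.09 Å. Path 7 has a barrier of 15.4 kcal/mol in electronic energy above the separated molecules at ωB97M-V/def2-TZVP//B3LYP-D3(BJ)/def2-SVP in the gas phase on path 7. For the exo path 8, C2-C11 at the transition state of path 8, 2.30 Å, is longer than C9-C3, 2.18 Å. Path 8 has a barrier of 18.4 kcal/mol in electronic energy above the separated molecules at ωB97M-V/def2-TZVP//B3LYP-D3(BJ)/def2-SVP in the gas phase on path 8. Last comes the endo path 5, which shows C9-C11 at 2.43 Å and C2-C3 at 2.06 Å at the transition state of path 5. Path 5 has a barrier of 15.4 kcal/mol in electronic energy above the separated molecules at ωB97M-V/def2-TZVP//B3LYP-D3(BJ)/def2-SVP in the gas phase on path 5.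

What about path 3 and path 1, set side by side? The barrier in electronic energy above the separated molecules at ωB97M-V/def2-TZVP//B3LYP-D3(BJ)/def2-SVP in the gas phase of path 1 and that of path 3 lie 0.3 kcal/mol apart, which counts as about the same. Path 3 and path 1 lie too close to name a winner. The series spans a range of 4.2 kcal/mol between the lowest and the highest value of the barrier in electronic energy above the separated molecules at ωB97M-V/def2-TZVP//B3LYP-D3(BJ)/def2-SVP in the gas phase in the series. The highest barriers in electronic energy above the separated molecules at ωB97M-V/def2-TZVP//B3LYP-D3(BJ)/def2-SVP in the gas phase in the series are about the same: 18.4 kcal/mol on path 8 and 18.4 kcal/mol on path 6.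

And the products? Here the calculation lists them this way: in rising order of the reaction energy in electronic energy between the separate, relaxed molecules of the two sides at ωB97M-V/def2-TZVP//B3LYP-D3(BJ)/def2-SVP in the gas phase: path 7, -45.9 kcal/mol, and path 8, -45.9 kcal/mol, and path 5, -45.8 kcal/mol, and path 6, -45.8 kcal/mol, and path 3, -45.1 kcal/mol, and path 4, -45.1 kcal/mol, and path 1, -44.9 kcal/mol, and path 2, -44.9 kcal/mol, about the same.

A note on conventions for the last questions: bond orders are Wiberg bond orders in the IAO basis and charges are IAO charges, at B3LYP-D3(BJ)/def2-SVP. Which new bond has come further at each transition state? C2-C3 is further along than C9-C11 at the transition state of path 6. At the transition state of path 2, C2-C4 and C9-C8 are about equally far along. C2-C4 and C9-C8 are about equally far along at the transition state of path 1. At the transition state of path 5, C2-C3 is further along than C9-C11. And where do these saddle points sit on the way from the separated molecules to the ring product? The transition state is early in all eight paths.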